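`C1CC([CH2:1]/[CH:7]=[CH:6]\[CH:2]=[CH:3]/[CH:5]=[CH2:9])C1>>C1CC(/[CH:1]=[CH:7]/[CH:6]=[CH:2]\[CH:3]=[CH:5]/[CH3:9])C1`
`FC(F)[CH2:1]/[CH:7]=[CH:6]\[CH:2]=[CH:3]/[CH:5]=[CH2:9]>>FC(F)/[CH:1]=[CH:7]/[CH:6]=[CH:2]\[CH:3]=[CH:5]/[CH3:9]`
Read from left to right, both reactions drawn here are of one class: each is a [1,7]-sigmatropic hydrogen shift.

One group separates the two: the substituent on C1 is a cyclobutyl group in the cyclobutyl member and a difluoromethyl group in the difluoromethyl member. The rest of the drawing is identical. The cyclobutyl group is a four-membered carbon ring, joined through one ring carbon. The difluoromethyl group is a single carbon bearing two fluorines and a hydrogen. Each reactant is an open-chain triene. C1 is a saturated carbon carrying the group, H1 and one further hydrogen, and from it the chain runs through C7, C6, C2, C3 and C5 to the methylene end at C9, with double bonds at C7-C6, C2-C3 and C5-C9. In both reactions H1 moves from one end of this chain to the other: H1-C1 breaks and H1-C9 forms. C1-C7, C6-C2 and C3-C5 each rise to a double bond, and C7-C6, C2-C3 and C5-C9 each drop to a single bond. The changed group sits directly on C1, an atom that loses a bond. Each product is again an open-chain triene, with C1 now an alkene carbon and C9 a methyl end.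

A barrier means, for both members, the height above the reactant at its lowest located minimum; the barriers are told in electronic energy, all of them at B3LYP-D3(BJ)/def2-SVP; no structure is optimised anew in the solvent model: the geometries are the gas-phase ones; a gap is called only where it is larger than 1.0 kcal/mol.

In the gas phase one finds a barrier of 20.7 kcal/mol for the cyclobutyl member and of 21.8 kcal/mol for the difluoromethyl member; between the two lies a gap of 1.1 kcal/mol, the cyclobutyl member being the lower.

The cyclobutyl member's barrier stands at 21.1 kcal/mol and the difluoromethyl member's at 22.1 kcal/mol in a conductor-like polarizable continuum model of toluene; with 1.0 kcal/mol between the two, the barriers are too close to call.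

The barriers move by +0.4 kcal/mol for the cyclobutyl member and by +0.3 kcal/mol for the difluoromethyl member between the gas phase and the conductor-like model of toluene; taken as the difluoromethyl member's barrier less the cyclobutyl member's, the gap is +1.1 kcal/mol in the gas phase and +1.0 kcal/mol in the conductor-like model of toluene, a move of 0.1 kcal/mol.

For the 164 pairs counted in this class, which 66 reactions make up, a gap moves by 0.1 kcal/mol in the median where a barrier moves by 0.3 kcal/mol (sizes alone), and by 0.3 kcal/mol or less in eight pairs of ten; where the gap is called in the gas phase, in 102 pairs, the order holds in the conductor-like model of toluene in 98, turns in none and is too close to call in 4; the count holds this pair too.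

If a further pair of this class is in question, the gap in the conductor-like model of toluene is usually found within 0.3 kcal/mol of the gap in the gas phase; a barrier by itself moves by 0.3 kcal/mol in the median, at least twice as far as a gap (0.1 kcal/mol); the 0.3 kcal/mol comes from the spread of the gaps' moves and holds nothing of the error of the continuum model.

Here the gap moves by 0.1 kcal/mol and so lies within the 0.3 kcal/mol that eight of ten keep; the cyclobutyl member has the lower barrier in the gas phase; in the conductor-like model of toluene the two are too close to call.

How often such an estimate holds was counted on some computed cases of the class; for further cases it may hold less often.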